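`[BH3-:1][NH3+:8].FC(F)[C:3](c1ccccc1Cl)=[O:9]`

As drawn, the carbonyl carbon C3 of each ketone carries a difluoromethyl group and an aromatic ring, and the reagent is ammonia borane, `[BH3-][NH3+]`. The two ketones are `O=C(c1ccccc1Cl)C(F)F`, the 2-chlorophenyl member, and `O=C(c1ccccn1)C(F)F`, the 2-pyridyl member. The step for the first of them is `[BH3-:1][NH3+:8].FC(F)[C:3](c1ccccc1Cl)=[O:9]>>[BH2:1][NH2:8].FC(F)[C@H:3](c1ccccc1Cl)[OH:9]`. B1-H1 and H8-N8 break, H1-C3 and H8-O9 form, and the products are `BN` and the alcohol `[OH:9][C@@H:3](c1ccccc1Cl)C(F)F`. The varied group is bonded directly to C3, an atom that gains a bond. In the 2-chlorophenyl member the ring atom next to the attachment point bears chlorine; in the 2-pyridyl member the ring atom in that position is nitrogen.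

The forecaster expected the barrier to depend mainly on how electrophilic C3 would be. It reasoned that the pyridine ring would draw electron density out of the carbonyl more strongly than the chlorinated ring. The forecaster expected the chlorine to twist its ring partly out of conjugation and to stand in the way of the approaching borane. It reasoned that the lone pair on the ring nitrogen would make an extra attractive contact with the protic hydrogens on N8. The forecaster concluded that the 2-pyridyl member should have the lower barrier, and it guessed a size for the gap.

Unless something else is named, an energy here is an electronic energy at ωB97M-V/def2-TZVP on geometries from B3LYP-D3(BJ)/def2-SVP in the gas phase, and a barrier is counted from the separated molecules. Taking the direction of the effect, the blind forecast that the 2-pyridyl member would have the lower barrier does not hold: the barrier in electronic energy above the separated molecules at ωB97M-V/def2-TZVP//B3LYP-D3(BJ)/def2-SVP in the gas phase for the 2-chlorophenyl member, 1.6 kcal/mol, is lower than that for the 2-pyridyl member, 2.9 kcal/mol. The blind forecast of 2.0 kcal/mol for the gap by which the 2-pyridyl member would lie below the other, both barriers taken in electronic energy above the separated molecules at ωB97M-V/def2-TZVP//B3LYP-D3(BJ)/def2-SVP in the gas phase, came out 3.3 kcal/mol too large. Across the pair, the barrier in electronic energy above the separated molecules at ωB97M-V/def2-TZVP//B3LYP-D3(BJ)/def2-SVP in the gas phase of the 2-pyridyl member lies 1.3 kcal/mol above that of the 2-chlorophenyl member.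

Now to the transition states. The ring sits on C3. The bond to ask about next is H1-C3, then the other three, and the charges on the reacting atoms. For these, by bond order is meant the Wiberg bond order in the IAO basis, by charge the IAO charge, at B3LYP-D3(BJ)/def2-SVP. Bond by bond and atom by atom, the two members are about the same in the share of its change in bond order that H8-O9 has made, the share of its change in bond order that H1-C3 has made, the share of its change in bond order that H8-N8 has made, the share of its change in bond order that B1-H1 has made, the charge on H8, the charge on N8, the charge on B1, the charge on H1, the charge on C3 and the charge on O9, all at the transition state. Placed along the path, the transition state is early in both members.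

Inside each member the bonds can still be ranked, starting with the 2-chlorophenyl member. Here at the transition state of the 2-chlorophenyl member, H8-O9 is less advanced than B1-H1, and at the transition state of the 2-chlorophenyl member, H8-N8 is less advanced than B1-H1. Turning to the 2-pyridyl member, at the transition state of the 2-pyridyl member, B1-H1 is further along than H8-O9, and B1-H1 is further along than H8-N8 at the transition state of the 2-pyridyl member. For H8 itself, at the transition state of the 2-pyridyl member, H8-O9 and H8-N8 are about equally far along.

At the end of the step, the reaction energy in electronic energy between the separate, relaxed molecules of the two sides at ωB97M-V/def2-TZVP//B3LYP-D3(BJ)/def2-SVP in the gas phase for the 2-chlorophenyl member, -30.0 kcal/mol, and that for the 2-pyridyl member, -29.8 kcal/mol, are about the same. One last look at the two barriers, on the method that supplied the geometries: the barrier in electronic energy above the separated molecules at B3LYP-D3(BJ)/def2-SVP in the gas phase for the 2-pyridyl member, -3.6 kcal/mol, is higher than that for the 2-chlorophenyl member, -5.2 kcal/mol.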